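How far apart do the two calculations put the barrier of this step, and what should I allow for on a next step like it?

Start from the groups on the reacting atoms, as the drawing has them: `C=[C:3]([O:4]N)[CH:9](N)[O:8]C>>C=[C:3]([O:8]C)[CH:9](N)[O:4]N`. The steps classed with this one are steps that start from one molecule, taken from two public data sets and computed anew; they share one pattern of bonds with it: two carbon-oxygen bonds form and two carbon-oxygen bonds break. In the steps of one class the same bonds change and the same ones share an atom; the members have at most 9 non-hydrogen atoms.

Now take the reactant piece by piece, and let us stay with what the drawing tells us. C3 is one end of a carbon-carbon double bond, and the other end is a methylene group. C3 carries no hydrogen; it bears O4 and is directly bonded to C9. O4 carries an amino group, with the nitrogen bonded straight to the oxygen. C9 is a saturated carbon with one hydrogen, an amino group and O8, and O8 carries a methyl group. Each oxygen has one other neighbour outside the reacting atoms: nitrogen on O4, the methyl carbon on O8.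

Four bonds change in this one step. C3-O4 breaks and C9-O8 breaks, while C9-O4 forms and C3-O8 forms. At the saddle point the reacting atoms form a ring of four atoms: C3, O4, C9 and O8 in turn. In the product, C3 now bears the methoxy group through O8, and C9 now bears O4 with its amino group.

Both barriers are electronic energies in the gas phase, counted from the minimum at the reactant end of the path, on geometries from B3LYP-D3(BJ)/def2-SVP. The barrier of this step: 96.0 kcal/mol at M06-2X/def2-TZVP; 90.8 kcal/mol at ωB97M-V/def2-TZVP; the move, -5.2 kcal/mol. Over 127 steps of the class, computed alike, that change has a median of -5.4 kcal/mol; its middle eight tenths run from -6.3 kcal/mol to -3.8 kcal/mol: this step lies inside that span. A next step of this class computed alike: its barrier at M06-2X/def2-TZVP plus the class's median, give or take 1.6 kcal/mol, is what to expect at ωB97M-V/def2-TZVP: it held in eight of ten or more of these steps. If nothing is added, this step's barrier at M06-2X/def2-TZVP is 5.2 kcal/mol off the one at ωB97M-V/def2-TZVP; adding the median gives 90.6 kcal/mol and leaves 0.2 kcal/mol: within the allowance. This step belongs to the 127 steps counted.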